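`C/[N+:5]([CH2-:1])=[CH:9]/[C:2](C)=O.OC[C:3]#[CH:4]>>C[N:5]1[CH2:1][CH:4]=[C:3](CO)[C@@H:9]1[C:2](C)=O`

`C/[N+:5]([CH2-:1])=[CH:9]/[C:2](C)=O.FC(F)(F)[C:3]#[CH:4]>>C[N:5]1[CH2:1][CH:4]=[C:3](C(F)(F)F)[C@@H:9]1[C:2](C)=O`

One class holds both reactions shown: taken from left to right as drawn, either one is a 1,3-dipolar cycloaddition of an azomethine ylide to an alkyne.

The hydroxymethyl member and the trifluoromethyl member start from one and the same azomethine ylide: a methylene end C1 carrying the negative charge, N5 carrying the positive charge and a methyl group, and C9, joined to N5 by a double bond and bearing a carbonyl group through C2. Beside it on each left-hand side stands a terminal alkyne, with the triple bond C3-C4 and a hydrogen on C4. Each right-hand side is one molecule, a five-membered ring with one nitrogen atom and one carbon-carbon double bond. Two bonds form in both reactions, C9-C3 and C1-C4, and these close the ring. The triple bond C3-C4 is a double bond on the right-hand side, the carbon-nitrogen double bond of the ylide is a single bond there, and the two formal charges are gone. The one group that is changed stands on C3: a hydroxymethyl group in the hydroxymethyl member, a trifluoromethyl group in the trifluoromethyl member. On the left-hand side it sits on the alkyne carbon C3, on the right-hand side on the ring carbon C3, and on both sides this is an atom whose bonds change.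

The four numbers rest on the structures optimised at B3LYP-D3(BJ)/def2-SVP, on which the harmonic frequencies are computed at the same level; one definition serves both members: right-hand side less left-hand side, taken between the separate, relaxed molecules of the two sides; which member has the lower, that is the more negative, reaction energy is said only for differences above 1.0 kcal/mol; what is compared throughout is the reaction energy at B3LYP-D3(BJ)/def2-SVP in the gas phase; in the free energies the temperature is 298.15 K and each molecule is an ideal gas at 1 atm; two molecules end as one in both reactions: translation and rotation are given up for vibration, a loss of entropy that the free energy counts and the electronic energy does not. In electronic energy the hydroxymethyl member shows a reaction energy of -74.8 kcal/mol, the trifluoromethyl member one of -76.3 kcal/mol: the trifluoromethyl member is lower in reaction energy by 1.5 kcal/mol. For the reaction energy in free energy the calculation returns -56.2 kcal/mol for the hydroxymethyl member and -59.9 kcal/mol for the trifluoromethyl member; the trifluoromethyl member's reaction energy is the lower of the two, by 3.7 kcal/mol. The trifluoromethyl member's reaction energy less the hydroxymethyl member's equals the energy of an exchange on paper, in which the trifluoromethyl member's reaction runs forwards and the hydroxymethyl member's backwards. The shifts from electronic energy to free energy are +18.6 kcal/mol (the hydroxymethyl member) and +16.4 kcal/mol (the trifluoromethyl member); the difference was -1.5 kcal/mol and becomes -3.7 kcal/mol: a change of 2.2 kcal/mol. From 374 reactions of this class 545 pairs were formed and counted: 0.7 kcal/mol is the median size of a difference's change, 17.7 kcal/mol that of a reaction energy's shift; in eight pairs out of ten the change is 1.6 kcal/mol or less; 468 pairs can be ranked in electronic energy, and in free energy the ranking is unchanged in 429, reversed in none and lost, as too close, in 39; this pair is part of that count. For a pair of the class that was not counted, estimate the difference in free energy by the one in electronic energy; eight times out of ten the two lie within 1.6 kcal/mol; the lower member stays the lower in 429 of 468 pairs that can be ranked; the 0.7 kcal/mol of a difference compares with 17.7 kcal/mol for a reaction energy on its own: at least double; the accuracy of the harmonic treatment is not what these counts test. The rule, applied to this pair, misses by 2.2 kcal/mol, outside the 1.6 kcal/mol allowed; the trifluoromethyl member stays the lower member, in electronic energy and in free energy.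

How often such an estimate holds was counted on some computed cases of the class; for further cases it may hold less often.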